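`C[N:8]=[CH2:5].C[CH2:1][CH2:2]N`

Which bonds have to be made and broken in this step, with C5-H1 and N8-H2 to form and H1-C1 and H2-C2 to break, and what is its barrier: `C[N:8]=[CH2:5].C[CH2:1][CH2:2]N>>C/[CH:1]=[CH:2]\N.C[NH:8][CH3:5]`? The bonds that change in this step: a carbon-hydrogen bond forms, a hydrogen-nitrogen bond forms, two carbon-hydrogen bonds break, a carbon-carbon single bond becomes a double bond and a carbon-nitrogen double bond becomes a single bond; the members of its class, steps that start from two molecules, drawn from a public data set and recomputed here, share this pattern. For the class it counts which bonds change and which of them share an atom, nothing else in the molecules; no member has more than 9 non-hydrogen atoms. One molecule, `C[N:8]=[CH2:5]`, is an imine: C5 is a methylene end, and N8 bears a methyl group and the double bond to C5. The other, `C[CH2:1][CH2:2]N`, is propylamine, a primary amine: C2 bears the amino group and two hydrogens, H2 among them, and C1 bears the terminal methyl group and two hydrogens, H1 among them. C1 and C2 are neighbours, and each gives up one hydrogen: H1 leaves C1 for C5, and H2 leaves C2 for N8. C5-N8 drops to a single bond and C2-C1 rises to a double bond. At the saddle point the reacting atoms form a ring of six atoms, running C1, H1, C5, N8, H2, C2. The products are `C/[CH:1]=[CH:2]\N`, an enamine with its methyl group on C1 and its amino group on C2 drawn on the same side of the new double bond, and `C[NH:8][CH3:5]`, dimethylamine, in which C5 is now a methyl group and N8 bears the former H2. Both barriers are electronic energies in the gas phase, counted from the separated molecules, on geometries from B3LYP-D3(BJ)/def2-SVP. -6.0 kcal/mol: by so much this step's barrier moves from B3LYP/def2-SVP, 45.7 kcal/mol, to B3LYP-D3(BJ)/def2-SVP, 39.7 kcal/mol. For that change the class's median is -5.8 kcal/mol over 54 steps computed alike; eight of ten lie between -6.6 kcal/mol and -4.8 kcal/mol; this step lies inside that span. What carries over to a next step computed alike is the barrier at B3LYP/def2-SVP plus the class's median, with an allowance of 1.0 kcal/mol, as an estimate of the barrier at B3LYP-D3(BJ)/def2-SVP: the sum lay that near in eight of ten or more of the steps counted. With nothing added this step's barriers at B3LYP/def2-SVP and at B3LYP-D3(BJ)/def2-SVP lie 6.0 kcal/mol apart; with the median added the sum reads 39.9 kcal/mol and misses by 0.2 kcal/mol: within the allowance. This step is one of the 54 steps counted.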